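`C/[N:9]=[N+:8](\C)[N-:4]C(=O)C(F)(F)F.CO[C:1](C)=[CH2:7]>>CO[C@@:1]1(C)[N:9](C)[N:8](C)[N:4](C(=O)C(F)(F)F)[CH2:7]1`

`C/[N:9]=[N+:8](\C)[N-:4]C(=O)C(F)(F)F.C[C:1](CC#N)=[CH2:7]>>C[N:9]1[N:8](C)[N:4](C(=O)C(F)(F)F)[CH2:7][C@:1]1(C)CC#N`

The two reactions shown share their class: either one, taken from left to right as drawn, is a 1,3-dipolar cycloaddition of an azimine to an alkene.

The single change between the two structures is the group on C1: a methoxy group in the methoxy member, a cyanomethyl group in the cyanomethyl member. On the left-hand side of each reaction stand two molecules. One is the same azimine in both members, a chain of N9, N8 and N4 with a methyl group on N9, a methyl group on N8 and a trifluoroacetyl group on N4. The other is a terminal alkene, in which C1 is doubly bonded to the methylene carbon C7 and carries a methyl group and the varied group. On the right-hand side of each reaction stands one molecule, built around a five-membered ring of N9, N8, N4, C7 and C1. Two bonds form in both members: N9-C1 and N4-C7. C1-C7 drops to a single bond, and N9-N8 drops to a single bond. The formal positive charge on N8 and the formal negative charge on N4 are gone from the right-hand side. On both sides of the methoxy member, the oxygen of the varied group is bonded directly to C1, an atom whose bonds change. On both sides of the cyanomethyl member, the methylene carbon of the varied group occupies that position on C1, and the cyano group is attached to this methylene carbon, one atom along from C1.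

For both members the reaction energy is taken between the separate, relaxed molecules of the two sides, right-hand side less left-hand side; structures are not part of the comparison: reactants and products are those optimised at B3LYP-D3(BJ)/def2-SVP for both levels; the four reaction energies are electronic energies, computed for the gas phase; a difference of 1.0 kcal/mol or less is too close to call; above that, the lower reaction energy is the more negative or less positive one.

Taken at B3LYP-D3(BJ)/def2-SVP, the reaction energy is -43.3 kcal/mol in the methoxy member's case and -41.8 kcal/mol in the cyanomethyl member's; the two differ by 1.5 kcal/mol, with the methoxy member the lower.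

At B3LYP-D3(BJ)/def2-TZVP the methoxy member shows a reaction energy of -31.3 kcal/mol, the cyanomethyl member one of -30.4 kcal/mol: too close to call, the difference being 0.9 kcal/mol.

On paper, the cyanomethyl member's reaction forwards and the methoxy member's backwards add up to an exchange, whose energy is the cyanomethyl member's reaction energy less the methoxy member's.

As the level changes, the methoxy member's reaction energy shifts by +12.0 kcal/mol, the cyanomethyl member's by +11.4 kcal/mol; the difference reads +1.5 kcal/mol at B3LYP-D3(BJ)/def2-SVP and +0.9 kcal/mol at B3LYP-D3(BJ)/def2-TZVP and so changes by 0.6 kcal/mol.

For 289 pairs from 214 reactions of the class, by size, reaction energies shift by 10.1 kcal/mol in the median and differences change by 0.6 kcal/mol; eight in ten differences change by no more than 1.4 kcal/mol; ranking is possible at B3LYP-D3(BJ)/def2-SVP for 224 pairs: at B3LYP-D3(BJ)/def2-TZVP the ranking comes out the same in 201, opposite in 1, too close to call in 22; this pair was itself counted.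

For one more pair from the class, estimate the difference at B3LYP-D3(BJ)/def2-TZVP by the one at B3LYP-D3(BJ)/def2-SVP; eight times out of ten the two lie within 1.4 kcal/mol; of the 224 ranked pairs the ranking survives in 201; single reaction energies are shifted at least twice as much, 10.1 kcal/mol against 0.6 kcal/mol in the median; the counts compare one setting with the other and give no verdict on either level.

Carried over unchanged, this pair's difference would be off by 0.6 kcal/mol, within the 1.4 kcal/mol allowed; and a ranking is possible at B3LYP-D3(BJ)/def2-SVP (the methoxy member lower) but not at B3LYP-D3(BJ)/def2-TZVP.

How often such an estimate holds was counted on some computed cases of the class; for further cases it may hold less often.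

With the geometries unchanged, a better level, ωB97M-V/def2-TZVP, gives reaction energies of -43.6 kcal/mol for the methoxy member and -42.0 kcal/mol for the cyanomethyl member.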